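`C1CC1/[CH:3]=[S+:6]/[O-:8].FC(F)(F)[C:2]#[CH:5]>>FC(F)(F)[C:2]1=[CH:5][O:8][S:6][C@@H:3]1C1CC1`

`CC(C)/[CH:3]=[S+:6]/[O-:8].FC(F)(F)[C:2]#[CH:5]>>CC(C)[C@H:3]1[S:6][O:8][CH:5]=[C:2]1C(F)(F)F`

The pair shown is made of two reactions of a single class: from left to right as drawn, a 1,3-dipolar cycloaddition of a sulfine (a thiocarbonyl oxide) to an alkyne each time.

One group separates the two reactions: a cyclopropyl group on C3 in the cyclopropyl member, an isopropyl group on C3 in the isopropyl member. On the left-hand side of each stand two molecules. One is the sulfine, in which C3 is double-bonded to S6, S6 carries a positive formal charge and is joined to O8, and O8 carries a negative formal charge. The other is the alkyne, with C2 and C5 joined by a triple bond, a trifluoromethyl group on C2 and a hydrogen on C5. On the right-hand side of each stands one uncharged molecule, a five-membered ring of the atoms C3, S6, O8, C5 and C2. The changes are the same in both members. Two bonds are new: C3-C2 forms and O8-C5 forms. The double bond C3-S6 drops to a single bond, the triple bond C2-C5 is a double bond on the right-hand side, and the formal charges on S6 and O8 are gone. No bond between labelled atoms is lost outright. On the left-hand side the changed group sits directly on C3, an atom whose bonds change, as the substituent of the sulfine carbon. On the right-hand side it sits on the same atom, the ring carbon between S6 and C2.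

Right-hand side less left-hand side, taken between the separate, relaxed molecules of the two sides: that is either member's reaction energy; reactants and products keep the structures optimised at B3LYP-D3(BJ)/def2-SVP, at whichever level their energy is computed; the reaction energies compared are electronic ones, for the gas phase; lower means more negative or less positive, and a lower member is named only where the two differ by more than 1.0 kcal/mol. The reaction energies at B3LYP-D3(BJ)/def2-SVP are -73.4 kcal/mol (the cyclopropyl member) and -75.5 kcal/mol (the isopropyl member), so that the isopropyl member lies 2.1 kcal/mol lower. At ωB97M-V/def2-TZVP, -60.3 kcal/mol is computed as the reaction energy of the cyclopropyl member, -61.2 kcal/mol as that of the isopropyl member; neither is named as the lower, since 0.9 kcal/mol is too close to call. The difference, the isopropyl member's reaction energy less the cyclopropyl member's, is what a formal exchange would cost or give: the isopropyl member's reaction forwards together with the cyclopropyl member's backwards. Between B3LYP-D3(BJ)/def2-SVP and ωB97M-V/def2-TZVP the shifts in reaction energy are +13.1 kcal/mol for the cyclopropyl member, +14.3 kcal/mol for the isopropyl member; that takes the difference from -2.1 kcal/mol to -0.9 kcal/mol: a change of 1.2 kcal/mol. The count for this class covers 566 pairs built from 461 reactions: this change of level shifts a reaction energy by 11.6 kcal/mol and the difference within a pair by 0.6 kcal/mol, median sizes; in eight pairs out of ten the difference changes by at most 1.8 kcal/mol; ranking is possible at B3LYP-D3(BJ)/def2-SVP for 435 pairs: at ωB97M-V/def2-TZVP the ranking comes out the same in 374, opposite in none, too close to call in 61; this pair is part of that count. For one more pair from the class, the difference at ωB97M-V/def2-TZVP can be put equal to the one at B3LYP-D3(BJ)/def2-SVP, a rule that is off by 1.8 kcal/mol or less eight times out of ten; the ranking is kept in 374 of 435 ranked pairs; single reaction energies are shifted at least twice as much, 11.6 kcal/mol against 0.6 kcal/mol in the median; the accuracy of either level is not what these counts test. Carried over unchanged, this pair's difference would be off by 1.2 kcal/mol, within the 1.8 kcal/mol allowed; at B3LYP-D3(BJ)/def2-SVP the lower reaction energy belongs to the isopropyl member; at ωB97M-V/def2-TZVP the call is too close.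

How often such an estimate holds was counted on some computed cases of the class; for further cases it may hold less often.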